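The cyclopropyl member: `FC(F)(F)[C:6]1=[CH:4][C@@H:5](C2CC2)[O:3]1>>FC(F)(F)[C:6](/[CH:4]=[CH:5]/C1CC1)=[O:3]`

The 3-fluorophenyl member: `Fc1cccc([C@@H:5]2[CH:4]=[C:6](C(F)(F)F)[O:3]2)c1>>Fc1cccc(/[CH:5]=[CH:4]/[C:6](C(F)(F)F)=[O:3])c1`

Each of the two reactions drawn here, read from left to right, is a four-electron ring opening of a 2H-oxete.

One group separates the two starting materials: the cyclopropyl member carries a cyclopropyl ring on C5, and the 3-fluorophenyl member carries a 3-fluorophenyl ring on that same atom. The rest of the two drawings is identical. Each starting material is a four-membered ring of one oxygen and three carbons, with one carbon-carbon double bond inside the ring. Going round the ring, O3 is bonded to C6, C6 is double-bonded to C4, C4 is bonded to C5, and C5 is bonded to O3. C6 bears a trifluoromethyl group, C4 bears one hydrogen, and C5 bears one hydrogen plus the varied group. C5 is the one stereocentre of the ring as drawn.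

Both reactions make the same bond changes. One bond breaks, O3-C5, and that opens the ring. O3-C6 rises to a double bond, C4-C5 rises to a double bond, and C6-C4 drops to a single bond. Nothing is added or lost, so each product is an isomer of its starting material.

The varied group sits directly on C5, an atom that loses its bond to O3. In the 3-fluorophenyl member the fluorine stands away from the reacting atoms, on the ring position meta to the carbon attached to C5.

The products are open-chain trifluoromethyl ketones. C6 is the carbonyl carbon, with O3 as its oxygen and the trifluoromethyl group on it, and C4 and C5 share a trans double bond that carries the cyclopropyl ring in one product and the 3-fluorophenyl ring in the other.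

Every barrier below is an electronic energy at B3LYP-D3(BJ)/def2-SVP; both members' barriers are counted from the reactant at its lowest located minimum; no structure is optimised anew in the solvent model: the geometries are the gas-phase ones; two barriers that lie 1.0 kcal/mol or less apart count as too close to call.

For the cyclopropyl member the barrier in the gas phase is 17.5 kcal/mol, for the 3-fluorophenyl member it is 15.8 kcal/mol; between the two lies a gap of 1.7 kcal/mol, the 3-fluorophenyl member being the lower.

The barriers in a conductor-like polarizable continuum model of toluene are 16.0 kcal/mol for the cyclopropyl member and 14.6 kcal/mol for the 3-fluorophenyl member; between the two lies a gap of 1.4 kcal/mol, the 3-fluorophenyl member being the lower.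

The change from the gas phase to the conductor-like model of toluene moves the cyclopropyl member's barrier by -1.5 kcal/mol and the 3-fluorophenyl member's by -1.2 kcal/mol; the 3-fluorophenyl member's barrier less the cyclopropyl member's makes a gap of -1.7 kcal/mol before the change and of -1.4 kcal/mol after, a move of 0.3 kcal/mol.

Over 368 counted pairs, made of 264 reactions of this class, a barrier's move has a median size of 1.0 kcal/mol, a gap's move one of 0.2 kcal/mol, and eight of ten gaps move by no more than 0.5 kcal/mol; among the 296 pairs with a called gap in the gas phase the order is the same in the conductor-like model of toluene for 289, the other way round for none and too close to call for 7; the count takes in this pair too.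

For a further pair of this class, the gap in the gas phase stands for the gap in the conductor-like model of toluene, give or take 0.5 kcal/mol in eight cases of ten; a barrier by itself moves by 1.0 kcal/mol in the median, at least twice as far as a gap (0.2 kcal/mol); these numbers are on the change of medium alone, not on how true the continuum model is.

With 0.3 kcal/mol, the move of this pair's gap lies within the allowance of 0.5 kcal/mol; the pair's order holds: the 3-fluorophenyl member has the lower barrier in the gas phase and in the conductor-like model of toluene.

How often such an estimate holds was counted on some computed cases of the class; for further cases it may hold less often.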